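Notes to self, starting with what sits at the reacting atoms, as drawn: `c1ccc(-[c:9]2nc[cH:2][n:4][n:8]2)cc1.C[C:1]#[CH:5]>>C[c:1]1[cH:2]cn[c:9](-c2ccccc2)[cH:5]1.[N:4]#[N:8]`. The ring on the left is a triazine, six-membered, with three nitrogens and three carbons. C9 carries a phenyl group and stands between N8 and a ring nitrogen with no label. C2 stands opposite C9 across the ring, carries one hydrogen and is bonded to N4. N4 and N8 are directly bonded to each other. The other molecule is propyne: C1 carries the methyl group, C5 carries a hydrogen, and the triple bond joins the two.

As drawn, from left to right, this step is a Diels-Alder reaction of a triazine or pyridazine with an alkyne in which dinitrogen leaves in the same kinetic step. From the saddle point the path followed at this level leads down to the aromatic ring and dinitrogen and passes the bicyclic adduct's geometry without stopping at a minimum.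

Two carbon-carbon bonds form across the triazine. C9-C5 forms between the ring carbon with the phenyl group and the alkyne carbon with the hydrogen. C2-C1 forms between the ring carbon with the hydrogen and the alkyne carbon with the methyl group. Two ring bonds break: C9-N8 and N4-C2. N8-N4 ends as the triple bond of dinitrogen, and C5-C1, the triple bond of the alkyne, ends as a ring bond. The new ring is a pyridine: C9 bears the phenyl group and is bonded to C5, C1 bears the methyl group and is bonded to C2, and C5 stands between C9 and C1 with its hydrogen.

The two barriers told here count from the separated molecules; in this class two molecules meet at the saddle point; all at B3LYP-D3(BJ)/def2-SVP, geometries and harmonic frequencies too, as ideal gases at 298.15 K and 1 atm each. To reach a free energy of activation the electronic barrier is corrected for zero-point energy, for thermal enthalpy and, through minus the temperature times its change, for entropy. This step's barrier goes from 21.8 kcal/mol in electronic energy to 34.8 kcal/mol in free energy: by +13.0 kcal/mol. By itself the entropy term is +12.8 kcal/mol: two molecules that moved freely are one unit at the saddle point, and that motion is now vibration. In the 40 steps counted for this class the median correction is +13.8 kcal/mol, four in five from +12.2 kcal/mol to +14.7 kcal/mol; this step's correction lies inside that range. With only the electronic barrier of a further step in hand: add 13.8 kcal/mol, keep 1.6 kcal/mol as margin; at least four of five counted steps lay inside. Tried on this step: 21.8 kcal/mol and 13.8 kcal/mol add up to 35.6 kcal/mol; the calculation gives 34.8 kcal/mol: 0.8 kcal/mol off, inside the margin.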